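Start with the two molecules as drawn. One partner is the dipole `c1ccc([N+:2](=[CH2:9])[O-:6])cc1`: N2 carries a phenyl group and O6, and it is doubly bonded to the methylene end C9. N2 bears the formal positive charge and O6 the formal negative one. The other partner is `C=CC[CH:5]=[CH2:1]`, a chain of five carbons with a terminal double bond at each end. In the double bond that reacts, C5 carries the allyl group and C1 is a plain methylene end.

Which ends can join? The dipole offers C9 and O6, and the alkene offers C5 and C1. A ring of five atoms can close in two ways. In one, C9-C5 and O6-C1 form, as drawn in `c1ccc([N+:2](=[CH2:9])[O-:6])cc1.C=CC[CH:5]=[CH2:1]>>C=CC[C@H:5]1[CH2:9][N:2](c2ccccc2)[O:6][CH2:1]1`, and the product is `C=CC[C@@H:5]1[CH2:1][O:6][N:2](c2ccccc2)[CH2:9]1`. In the other, C9-C1 and O6-C5 form, and the product is `C=CC[C@H:5]1[CH2:1][CH2:9][N:2](c2ccccc2)[O:6]1`. C9-N2 drops to a single bond on all four paths, and C5-C1 drops to a single bond too. Each connection goes by two names, exo and endo. That makes four paths: exo substituted carbon at carbon, exo substituted carbon at oxygen, endo substituted carbon at oxygen and endo substituted carbon at carbon.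

What would one look for in these structures? The forecaster reasoned that O6 would attack C5. The forecaster argued that C5 should carry the larger coefficient of the alkene's filled orbital (probably a mistake, since in such an alkene it normally lies on the terminal carbon, C1), and that the alkyl branch should stabilise positive character developing at C5. The forecaster thought that this arrangement would also place the allyl group beside the small oxygen. Both paths with the substituted carbon at oxygen were expected to have barriers below both paths with the substituted carbon at carbon. The forecaster expected that the exo path of each pair would have the lower barrier. The forecaster reasoned that exo would keep the allyl group away from the phenyl group on N2.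

Now the barriers. Unless something else is named, barriers are counted from the separated molecules and given in electronic energy, in the gas phase, at ωB97M-V/def2-TZVP//B3LYP-D3(BJ)/def2-SVP. The blind forecast that the barriers would rise in the order the exo substituted carbon at oxygen path, the endo substituted carbon at oxygen path, the exo substituted carbon at carbon path and the endo substituted carbon at carbon path does not hold: in rising order of the barrier in electronic energy above the separated molecules at ωB97M-V/def2-TZVP//B3LYP-D3(BJ)/def2-SVP in the gas phase: the exo substituted carbon at oxygen path, 8.0 kcal/mol; the endo substituted carbon at carbon path, 9.1 kcal/mol; the endo substituted carbon at oxygen path, 10.2 kcal/mol, and the exo substituted carbon at carbon path, 10.6 kcal/mol, about the same.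

How far have the new bonds come at these saddle points? By bond order is meant the Wiberg bond order in the IAO basis, at B3LYP-D3(BJ)/def2-SVP. Where C9 meets C5 in the exo arrangement, C9-C5 has covered 37% of the way to its product bond order at the transition state of the exo substituted carbon at carbon path, and O6-C1 has covered 32% of the way to its product bond order. This path has a synchronicity of 0.93 at the transition state of the exo substituted carbon at carbon path. Where C9 meets C1 in the exo arrangement, C9-C1 has covered 36% of the way to its product bond order at the transition state of the exo substituted carbon at oxygen path, and O6-C5 has covered 29% of the way to its product bond order. This path has a synchronicity of 0.88 at the transition state of the exo substituted carbon at oxygen path. The endo path joining C9 to C1 comes next: C9-C1 has covered 37% of the way to its product bond order at the transition state of the endo substituted carbon at oxygen path, and O6-C5 has covered 29% of the way to its product bond order. Here the calculation has a synchronicity of 0.88 at the transition state of the endo substituted carbon at oxygen path. On the endo path joining C9 to C5, C9-C5 has covered 38% of the way to its product bond order at the transition state of the endo substituted carbon at carbon path, and O6-C1 has covered 32% of the way to its product bond order. That path comes with a synchronicity of 0.92 at the transition state of the endo substituted carbon at carbon path.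

Where do these saddle points stand on the way from the separate molecules to the ring? The transition state is early in all four paths.

What about the two ends of the reaction? In rising order of the reaction energy in electronic energy between the separate, relaxed molecules of the two sides at ωB97M-V/def2-TZVP//B3LYP-D3(BJ)/def2-SVP in the gas phase: the endo substituted carbon at carbon path, -40.0 kcal/mol, and the endo substituted carbon at oxygen path, -40.0 kcal/mol, and the exo substituted carbon at carbon path, -40.0 kcal/mol, and the exo substituted carbon at oxygen path, -40.0 kcal/mol, about the same.

A second set of barriers stands beside the first. The exo pair has a barrier on the exo substituted carbon at carbon path of 4.9 kcal/mol in electronic energy above the separated molecules at B3LYP-D3(BJ)/def2-SVP in the gas phase and a barrier on the exo substituted carbon at oxygen path of 2.4 kcal/mol in electronic energy above the separated molecules at B3LYP-D3(BJ)/def2-SVP in the gas phase. The endo pair has a barrier on the endo substituted carbon at oxygen path of 4.0 kcal/mol in electronic energy above the separated molecules at B3LYP-D3(BJ)/def2-SVP in the gas phase and a barrier on the endo substituted carbon at carbon path of 2.9 kcal/mol in electronic energy above the separated molecules at B3LYP-D3(BJ)/def2-SVP in the gas phase.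

Back to the first set, and to the verdict. The series spans a range of 2.6 kcal/mol between the lowest and the highest value of the barrier in electronic energy above the separated molecules at ωB97M-V/def2-TZVP//B3LYP-D3(BJ)/def2-SVP in the gas phase in the series. The exo substituted carbon at oxygen path is favoured over the endo substituted carbon at carbon path, of the paths computed. For this pair of paths, the barrier in electronic energy above the separated molecules at ωB97M-V/def2-TZVP//B3LYP-D3(BJ)/def2-SVP in the gas phase of the exo substituted carbon at oxygen path lies 1.1 kcal/mol below that of the endo substituted carbon at carbon path.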